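`[H]/[N:9]=[N:2]/[N:5](C)[CH2:8]C`

Let us put on the board what is drawn. At one end of a chain of three nitrogens sits N9, which bears a hydrogen and is joined by a double bond to N2. N2 carries no carbon group in the reactant, and its other neighbour is N5. N5 closes the chain and bears two alkyl groups, a methyl group and an ethyl group. The methylene carbon of that ethyl group is C8. Here is the whole step: `[H]/[N:9]=[N:2]/[N:5](C)[CH2:8]C>>[H]/[N:9]=[N+:2](/[N-:5]C)[CH2:8]C`.

Comparing the two sides, the methyl group stays on N5, the hydrogen stays on N9, and the ethyl group has moved. C8 now sits on N2, which is drawn with a formal plus charge, and N5 is drawn with a formal minus charge. So C8-N5 breaks and C8-N2 forms. N2 and N5 are directly bonded to each other, so C8 travels between two neighbouring atoms.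

What would one expect from these structures alone? The forecaster reasoned that little on the right of the arrow would relieve the separated charges. It concluded that the step should be strongly uphill and that the transition state should lie late. The forecaster pictured C8 shared between N2 and N5 in a three-membered arrangement. It expected that bridge to be costly for a saturated carbon. The forecaster judged that this bridge, the lost conjugation of N5 with the double bond and the cost of the separated charges would all add to the barrier. The forecaster argued that the lone pair on N2 would be poorly directed toward C8. It therefore expected C8-N5 to change before C8-N2. It expected a single transition state and no intermediate, and so the path should run in one stage.

Now we walk the path from the reactant end, and our conventions go on the board. Energies are given in electronic energy at B3LYP-D3(BJ)/def2-SVP in the gas phase, unless something else is named, and a barrier is counted from the minimum at the reactant end of the path. The bond orders are of Wiberg's kind, in the IAO basis.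

There are two bonds to watch, both at C8, and we read each as a length with a bond order. What do they look like near the start of the stretch in which they change? 4% into the stretch of the path in which the bonds change, the electronic energy at B3LYP-D3(BJ)/def2-SVP in the gas phase stands at 36.6 kcal/mol above the minimum at the reactant end of the path; C8-N2 is 2.19 Å long (bond order 0.03), C8-N5 is 1.63 Å long (0.89).

Next we look for the top of the climb. Where on this stretch does the saddle point stand? The transition state lies at 58% of the stretch of the path in which the bonds change. And how high is it? The calculation gives a barrier of 74.0 kcal/mol in electronic energy above the minimum at the reactant end of the path at B3LYP-D3(BJ)/def2-SVP in the gas phase. Next to it stands a barrier of 74.9 kcal/mol in electronic energy above the minimum at the reactant end of the path at ωB97M-V/def2-TZVP//B3LYP-D3(BJ)/def2-SVP in the gas phase. On the height, the blind forecast of 55.0 kcal/mol for the barrier in electronic energy above the minimum at the reactant end of the path at B3LYP-D3(BJ)/def2-SVP in the gas phase lies 19.0 kcal/mol under the calculated value.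

Now the place of the saddle point on the stretch. The blind forecast that the transition state would be late does not hold: judged by how far the bond changes have come, the transition state is central. How far has each of the two bonds come by then? At the transition state, C8-N5 is further along than C8-N2.

We can also mark on the board where each bond passes the middle of its change. C8-N5 reaches half of its change at 50% of the stretch of the path in which the bonds change, and C8-N2 reaches half of its change at 64% of that stretch. As for the sequence of these two changes, the blind forecast that C8-N5 would change before C8-N2 along the path has the numbers leaning in its favour: they put C8-N5 ahead, though not by enough on every measure for a firm call. The forecast that the path would run in one stage holds: the path has a single stage.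

That leaves the far end of the stretch to read. We write up the same two bonds once more, with the energy beside them. 100% into the stretch of the path in which the bonds change, the electronic energy at B3LYP-D3(BJ)/def2-SVP in the gas phase stands at 44.7 kcal/mol above the minimum at the reactant end of the path; C8-N2 is 1.62 Å long (bond order 0.84), C8-N5 is 2.20 Å long (0.02). At 100% of that stretch the path is not yet at its end: the energy there lies 29.4 kcal/mol above the minimum at the product end of the path. The step carries a reaction energy of 15.3 kcal/mol in electronic energy between the minima at the two ends of the path at B3LYP-D3(BJ)/def2-SVP in the gas phase.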